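`CC[CH2:8][S:3][S@:4](C(C)(C)C)=[O:9]>>CC[CH:8]=[S:3].CC(C)(C)[S:4][OH:9]`

`CC(C)(C)[S@:4](=[O:9])[S:3][CH2:8]c1cc(F)cc(F)c1>>CC(C)(C)[S:4][OH:9].Fc1cc(F)cc([CH:8]=[S:3])c1`

Taken from left to right as drawn, each of the two reactions is a syn elimination of a thiosulfinate over five centres, giving a thiocarbonyl compound and a sulfenic acid.

Shared by both members: the left-hand side is a single molecule, with a tert-butyl group and O9 on S4, S3 bridging S4 and C8, and H8 on C8. The right-hand side is two molecules in each case. One is the thiocarbonyl compound, which holds C8 and S3. The other is the sulfenic acid, which holds the tert-butyl group, S4, O9 and H8.

Bond changes, once for both. New on the right: H8-O9 forms. Gone from the left: H8-C8 breaks, and S3-S4 breaks. As drawn, C8-S3 rises to a double bond and S4-O9 drops to a single bond.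

Now the one thing that differs: the group on C8. The ethyl member has an ethyl group there. The 3,5-difluorophenyl member has a 3,5-difluorophenyl group, a benzene ring joined to C8 through one ring carbon, with two fluorines on the ring.

Position, for my later self: on the left-hand side the group sits directly on C8, an atom whose bonds change, and S3 stands between it and S4. On the right-hand side it stands on C8 again, in the thiocarbonyl compound, apart from the sulfenic acid.

Right-hand side less left-hand side, taken between the separate, relaxed molecules of the two sides: that is either member's reaction energy; structures are not part of the comparison: reactants and products are the gas-phase ones in both media; which member has the lower, that is the more negative, reaction energy is said only for differences above 1.0 kcal/mol; the four reaction energies are electronic energies, computed at B3LYP-D3(BJ)/def2-SVP.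

The reaction energies in the gas phase are 18.6 kcal/mol (the ethyl member) and 15.4 kcal/mol (the 3,5-difluorophenyl member); the difference comes to 3.2 kcal/mol, and the lower value belongs to the 3,5-difluorophenyl member.

In a conductor-like polarizable continuum model of toluene the ethyl member shows a reaction energy of 17.0 kcal/mol, the 3,5-difluorophenyl member one of 14.3 kcal/mol: a difference of 2.7 kcal/mol, and the 3,5-difluorophenyl member lies lower.

The difference, the 3,5-difluorophenyl member's reaction energy less the ethyl member's, is what a formal exchange would cost or give: the 3,5-difluorophenyl member's reaction forwards together with the ethyl member's backwards.

The step from the gas phase to the conductor-like model of toluene changes the reaction energy of the ethyl member by -1.6 kcal/mol and that of the 3,5-difluorophenyl member by -1.1 kcal/mol; the difference reads -3.2 kcal/mol in the gas phase and -2.7 kcal/mol in the conductor-like model of toluene and so changes by 0.5 kcal/mol.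

For this class the count runs over 82 pairs, which draw on 64 reactions: one reaction energy shifts by 1.2 kcal/mol and a pair's difference by 0.2 kcal/mol (median sizes); in eight pairs out of ten the difference changes by 0.6 kcal/mol at most; of 65 pairs with a lower member in the gas phase, that member is still the lower in the conductor-like model of toluene in 62, the other one in none, and the call is too close in 3; this pair was itself counted for the class.

For one more pair from the class, take the difference in the conductor-like model of toluene to be its value in the gas phase: within 0.6 kcal/mol of that value eight times out of ten; in 62 of the 65 ranked pairs the lower member stays the same; for a single reaction energy the median shift is 1.2 kcal/mol: at least twice a difference's 0.2 kcal/mol; agreement between the two settings is counted; the accuracy of the continuum model is a separate matter.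

For this pair the rule is off by 0.5 kcal/mol, a miss within the 0.6 kcal/mol that covers eight pairs in ten; and the 3,5-difluorophenyl member keeps the lower reaction energy from the gas phase to the conductor-like model of toluene.

How often such an estimate holds was counted on some computed cases of the class; for further cases it may hold less often.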